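`COC(=O)C[C-:7]([CH:1]=[CH2:5])[N+:3](C)=[CH2:8]`

C8-C5 forms in this reaction, the one new bond, and nothing is broken outright: `COC(=O)C[C-:7]([CH:1]=[CH2:5])[N+:3](C)=[CH2:8]>>COC(=O)C[C:7]1=[CH:1][CH2:5][CH2:8][N:3]1C`. The step drawn here, read from left to right, is a 1,5-electrocyclisation of a C-vinyl azomethine ylide.

The reactant is one neutral molecule with two formal charges, minus on C7 and plus on N3, and these two atoms are bonded to each other. C7 carries three groups: the vinyl group through C1, then N3, and a methylene that leads on to a methyl ester. None of the bonds in that ester arm stands among the changes. N3 carries a methyl group and C7, and it is double-bonded to C8, a methylene end with two hydrogens. C1 bears one hydrogen and is double-bonded to C5, the other methylene end, also with two hydrogens. So the chain of reacting atoms runs C5, C1, C7, N3, C8: five atoms, with C5 and C8 as its two ends.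

C1-C5 drops to a single bond, N3-C8 drops to a single bond, and C7-C1 rises to a double bond. The product is a ring of five atoms, N3, C7, C1, C5 and C8, with no formal charges: C7 now bears the double bond to C1 and still holds the ester arm, N3 is a neutral ring nitrogen with its methyl group, and C5 and C8 are ring methylenes.

Gas phase, electronic energies, barriers from the reactant at its lowest located minimum; the geometries come from B3LYP-D3(BJ)/def2-SVP. 0.0 kcal/mol: by so much this step's barrier moves from B3LYP-D3(BJ)/def2-SVP, 11.4 kcal/mol, to B3LYP-D3(BJ)/def2-TZVP, 11.4 kcal/mol. Among the 93 steps of its class computed alike the median move is +0.5 kcal/mol; between +0.3 kcal/mol and +1.0 kcal/mol lie eight of ten: this step lies under the lower end of that span. The class's median move, +0.5 kcal/mol, is small: what counts on a next step of this class computed alike is the allowance: the barrier at B3LYP-D3(BJ)/def2-SVP with the median added came within 0.5 kcal/mol of the barrier at B3LYP-D3(BJ)/def2-TZVP in eight of ten or more of these steps. On this step itself 11.4 kcal/mol with the median added gives 11.9 kcal/mol, 0.5 kcal/mol from the 11.4 kcal/mol at B3LYP-D3(BJ)/def2-TZVP: within that allowance; the allowance is the longer of the span's two sides, so a step beyond the span's nearer end can still lie within the allowance; with nothing added the two barriers lie 0.0 kcal/mol apart; this step is itself among the 93 steps counted.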